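The question is how high the barrier of this step stands and how far that number differs from level to level when the structures stay those of one optimisation.

In `Fc1cccc([N:9]=[N+:5]=[N-:6])c1.C/[CH:8]=[CH:2]/CC#N>>C[C@@H:8]1[N:6]=[N:5][N:9](c2cccc(F)c2)[C@H:2]1CC#N`, the azide nitrogen N9 carries the fluorophenyl ring, with the fluorine meta to N9, while N5 is the middle nitrogen and N6 the free end of the azide. On the alkene, C8 carries a methyl group and C2 a cyanomethyl group. Two bonds form, N9-C2 and N6-C8, and these two close a ring of five atoms in the product, made up of N9, N5, N6, C8 and C2. In the drawn product, C2-C8 drops to a single bond, and N9-N5 drops to a single bond as well. The step drawn here, read from left to right, is a 1,3-dipolar cycloaddition of an azide to an alkene.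

The saddle point and the minima on both sides were optimised at B3LYP-D3(BJ)/def2-SVP, and every other level is a single point on those structures. How high is the barrier at the geometry's own level, and what do the other levels give? Here the level is B3LYP-D3(BJ)/def2-SVP in the gas phase, energies are told in electronic energy and a barrier is measured from the separated molecules, save where something else is named. The optimised structures yield a barrier that comes to 13.1 kcal/mol above the separated molecules, in electronic energy at B3LYP-D3(BJ)/def2-SVP in the gas phase. The first single point returns a barrier that comes to 23.2 kcal/mol above the separated molecules, in electronic energy at B3LYP/def2-SVP//B3LYP-D3(BJ)/def2-SVP in the gas phase. The second brings a barrier that comes to 13.3 kcal/mol above the separated molecules, in electronic energy at PBE0-D3(BJ)/def2-SVP//B3LYP-D3(BJ)/def2-SVP in the gas phase. The third, with another basis set too, brings a barrier that comes to 22.2 kcal/mol above the separated molecules, in electronic energy at M06-2X/def2-TZVP//B3LYP-D3(BJ)/def2-SVP in the gas phase.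

What separates the two sides of the step? The geometry's own level yields a reaction energy that comes to -28.6 kcal/mol between the separate, relaxed molecules of the two sides, in electronic energy at B3LYP-D3(BJ)/def2-SVP in the gas phase. Next comes a reaction energy that comes to -20.4 kcal/mol between the separate, relaxed molecules of the two sides, in electronic energy at B3LYP/def2-SVP//B3LYP-D3(BJ)/def2-SVP in the gas phase. The second single point brings a reaction energy that comes to -36.1 kcal/mol between the separate, relaxed molecules of the two sides, in electronic energy at PBE0-D3(BJ)/def2-SVP//B3LYP-D3(BJ)/def2-SVP in the gas phase. The third brings a reaction energy that comes to -28.2 kcal/mol between the separate, relaxed molecules of the two sides, in electronic energy at M06-2X/def2-TZVP//B3LYP-D3(BJ)/def2-SVP in the gas phase.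

How large is each shift of the barrier against the geometry's own level? For the first single point, in electronic energy in the gas phase, the change from B3LYP-D3(BJ)/def2-SVP to B3LYP/def2-SVP//B3LYP-D3(BJ)/def2-SVP raises the barrier, counted from the separated molecules, by 10.1 kcal/mol. For the second, in electronic energy in the gas phase, the change from B3LYP-D3(BJ)/def2-SVP to PBE0-D3(BJ)/def2-SVP//B3LYP-D3(BJ)/def2-SVP moves the barrier, counted from the separated molecules, by 0.2 kcal/mol: the two values count as about the same. For the third, in electronic energy in the gas phase, the change from B3LYP-D3(BJ)/def2-SVP to M06-2X/def2-TZVP//B3LYP-D3(BJ)/def2-SVP raises the barrier, counted from the separated molecules, by 9.1 kcal/mol.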